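`N#Cc1cccc(/[C:4](=[CH:2]/[CH:3]=[CH2:7])[CH:6]=[CH2:5])c1>>N#Cc1cccc([C:4]2=[CH:6][CH2:5][CH2:7][CH:3]=[CH:2]2)c1`

`NC(=O)/[C:4](=[CH:2]/[CH:3]=[CH2:7])[CH:6]=[CH2:5]>>NC(=O)[C:4]1=[CH:6][CH2:5][CH2:7][CH:3]=[CH:2]1`

As drawn, from left to right, either reaction is a 6 pi electrocyclic ring closure.

The single change between the two structures is the group on C4. The 3-cyanophenyl member carries there a benzene ring, joined to C4 through one ring carbon and bearing a cyano group in the meta position. The carbamoyl member carries a primary amide group, joined to C4 through its carbonyl carbon. Apart from this group, both reactants are the same open-chain conjugated triene, with the carbon chain C7, C3, C2, C4, C6, C5 and double bonds at C7-C3, C2-C4 and C6-C5. In both reactions C7-C5 forms between the two ends of the chain, and no bond breaks. C7-C3 drops to a single bond, C2-C4 drops to a single bond, and C6-C5 drops to a single bond. C3-C2 rises to a double bond, and C4-C6 rises to a double bond. C4 is an interior atom of the chain and no end of the new bond: it is bonded to C6, which is bonded to C5. Each product is a six-membered ring, a cyclohexadiene. In that ring C5 and C7 are methylene carbons, and C4, still bearing the group, is a carbon of a ring double bond.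

A barrier means, for both members, the height above the reactant at its lowest located minimum; which barrier is the lower is said only for gaps over 1.0 kcal/mol; the kind of energy and the medium stay the same throughout: electronic energy, in the gas phase; each structure is the one optimised at B3LYP-D3(BJ)/def2-SVP, whatever the level of its energy.

At B3LYP-D3(BJ)/def2-SVP one finds a barrier of 26.6 kcal/mol for the 3-cyanophenyl member and of 25.8 kcal/mol for the carbamoyl member, a gap of 0.8 kcal/mol: too close to call.

At ωB97M-V/def2-TZVP, the 3-cyanophenyl member has a barrier of 29.2 kcal/mol and the carbamoyl member one of 28.0 kcal/mol; between the two lies a gap of 1.2 kcal/mol, the carbamoyl member being the lower.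

The barriers move by +2.6 kcal/mol for the 3-cyanophenyl member and by +2.2 kcal/mol for the carbamoyl member between B3LYP-D3(BJ)/def2-SVP and ωB97M-V/def2-TZVP; taken as the carbamoyl member's barrier less the 3-cyanophenyl member's, the gap is -0.8 kcal/mol at B3LYP-D3(BJ)/def2-SVP and -1.2 kcal/mol at ωB97M-V/def2-TZVP, a move of 0.4 kcal/mol.

Taking the counted pairs of the class together, 108 pairs of 88 reactions, a barrier's move has a median size of 2.4 kcal/mol, a gap's move one of 0.7 kcal/mol, and eight of ten gaps move by no more than 1.4 kcal/mol; where the gap is called at B3LYP-D3(BJ)/def2-SVP, in 74 pairs, the order holds at ωB97M-V/def2-TZVP in 47, turns in none and is too close to call in 27; this pair is one of those counted.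

When a further pair of the class is taken up, what the gap is at B3LYP-D3(BJ)/def2-SVP serves as the estimate at ωB97M-V/def2-TZVP, and eight of ten stay within 1.4 kcal/mol of that; a single barrier is another matter: its median move, 2.4 kcal/mol, is at least twice the gap's, 0.7 kcal/mol; these numbers are on the change of level alone, not on how true either level is.

This pair's gap moves by 0.4 kcal/mol, within the allowance of 1.4 kcal/mol; at B3LYP-D3(BJ)/def2-SVP the two are too close to call; at ωB97M-V/def2-TZVP the carbamoyl member has the lower barrier.

How often such an estimate holds was counted on some computed cases of the class; for further cases it may hold less often.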